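`C[CH:8]=[CH2:7].[H]/N=[CH:5]/[O:9]C`

Notes to self on the propene plus methyl imidate fork. What the drawings show comes before anything else. In `C=[CH:8]C` the reacting carbon C8 carries a methyl group, one hydrogen (H8) and the double bond to the terminal methylene carbon, which channel 2 labels C7. In `[H]/N=[CH:5]/[O:9]C` the carbon C5 has a double bond to nitrogen, one hydrogen, and the methoxy oxygen O9.

Channel 1 is `C=[CH:8]C.[H]/N=[CH:5]/[O:9]C>>C[OH:9].[H]/N=[CH:5]/[C:8](=C)C`. Here C5-C8 forms and O9-H8 forms, while C8-H8 breaks and C5-O9 breaks. The products are methanol `C[OH:9]` and the imine `[H]/N=[CH:5]/[C:8](=C)C`, in which the alkene double bond is drawn as before. The reacting atoms C5, C8, H8 and O9 make a ring of four atoms at the transition state.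

Channel 2 is `C[CH:8]=[CH2:7].[H]/N=[CH:5]/[O:9]C>>[H]/N=[CH:5]/[CH:8](C)[CH2:7][O:9]C`. Again C5-C8 forms and C5-O9 breaks, but now O9-C7 forms, and C8-C7 drops to a single bond. One molecule results, `[H]/N=[CH:5]/[CH:8](C)[CH2:7][O:9]C`. The ring at the transition state again has four atoms: C5, C8, C7 and O9.

Common to both: the new carbon-carbon bond to C5 and the loss of the methoxy group from C5. The difference is what propene gives up, a hydrogen on C8 or its double bond.

The forecaster reasoned that a vinylic bond to hydrogen would be costly to cut inside a tight four-membered arrangement. It reasoned that the surviving double bond would give hardly any help there. For the addition, the forecaster argued that mobile pi electrons should let the transition state carry some charge separation and that no sigma bond to hydrogen would have to be cut. The forecaster expected that the addition channel would have the clearly lower barrier.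

Convention for the energies: unless something else is named, an energy here is an electronic energy at B3LYP-D3/TZVP in the gas phase, and a barrier is counted from the separate reactants, each as the data set optimised it on its own. The energies are the RGD1 data set's own, at B3LYP-D3/TZVP; the set assigned each saddle point to its reaction with a trained classifier and reports no path followed from any of them at a DFT level; bond orders and charges are ours, at B3LYP-D3(BJ)/def2-SVP on the data set's geometries. On which channel: the blind forecast that channel 2 would have the lower barrier holds: the barrier in electronic energy at B3LYP-D3/TZVP in the gas phase (above the separate reactants, each as the data set optimised it on its own) on channel 2, 63.5 kcal/mol, is lower than that on channel 1, 79.3 kcal/mol. The blind forecast of 15.0 kcal/mol for the gap by which channel 2 would lie below the other, both barriers taken in electronic energy at B3LYP-D3/TZVP in the gas phase (above the separate reactants, each as the data set optimised it on its own), came out 0.8 kcal/mol too small, which counts as a hit.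

The verdict from the calculation is that channel 2 has the lower barrier of the two channels told here. For the gap itself, the barrier in electronic energy at B3LYP-D3/TZVP in the gas phase (above the separate reactants, each as the data set optimised it on its own) of channel 2 lies 15.8 kcal/mol below that of channel 1. The two product sides differ as well: the reaction energy in electronic energy at B3LYP-D3/TZVP in the gas phase (between the molecules of the two sides, each as the data set optimised it on its own) on channel 2, -10.9 kcal/mol, is lower than that on channel 1, 0.9 kcal/mol.

Now the saddle points. For the definitions, bond orders are Wiberg bond orders in the IAO basis, at B3LYP-D3(BJ)/def2-SVP on the data set's geometries. Channel 1, bond by bond: C5-C8 has made 43% of its change in bond order at the transition state of channel 1, and O9-H8 has made 48% of its change in bond order. For the two breaking bonds, C8-H8 has made 62% of its change in bond order, and C5-O9 has made 47% of its change in bond order. Two facts go with these shares: at the transition state of channel 1, C5-C8 is less advanced than C8-H8, and O9-H8 and C5-O9 are about equally far along at the transition state of channel 1. As an average, the four forming and breaking bonds have made 50% of their change in bond order on average at the transition state of channel 1.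

Channel 2, same questions: C5-C8 has made 55% of its change in bond order at the transition state of channel 2, and O9-C7 has made 45% of its change in bond order. For the bond to the methoxy oxygen, C5-O9 has made 38% of its change in bond order. Over all three, the three forming and breaking bonds have made 46% of their change in bond order on average.

Side by side: the transition state is central in both channels. On how evenly the bonds change, the synchronicity at the transition state of channel 1, 0.92, and that at the transition state of channel 2, 0.90, are about the same. The bond that both channels share is C5-C8, and there the share of its change in bond order that C5-C8 has made at the transition state of channel 2, 55%, is larger than that at the transition state of channel 1, 43%.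

How does the share made by C5-C8 go with the barrier in this pair?

In this pair the lower barrier in electronic energy at B3LYP-D3/TZVP in the gas phase goes with the larger share of its change in bond order that C5-C8 has made at the transition state.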